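The forecaster could see the two drawn molecules and the list of bonds that change. Partner A is `O=[C:5]=[CH:4]Cl`, which bears C4 and C5, and partner B is `COC([CH:2]=[O:7])OC`, which bears C2 and O7. In the drawing, C4 bears the chlorine and C5 bears the oxygen of the cumulated system. C2 is the carbon of the carbonyl group that carries the dimethoxymethyl substituent, and O7 is its oxygen. The drawn product holds a four-membered ring. C4-C2 is a new bond, C5-O7 is a new bond, and each of C4-C5 and C2-O7 drops to a single bond. What the forecaster could not see was any number: no energy, no length and no charge had reached it.

What, then, has to be known? Three things: how long the two new bonds are at the top of the path, what the transition state looks like, and how high the barrier stands. A reader of structures can only reason toward these.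

The forecaster reasoned that the cumulated carbonyl would make C5 strongly electrophilic, and that the lone pair on O7 could add to it. It expected the bond between O7 and C5 to be fairly well developed at the transition state, and it expected the bond between C4 and C2 to be still long. The forecaster concluded that one developed bond and one long bond would make the transition state central. The forecaster thought the chlorine on C4 would ease the oxygen attack, and it thought the dimethoxymethyl group would lower the donor ability of O7. It judged that the net effect of the two substituents on the barrier should be somewhat unfavourable. It reasoned that two neutral closed-shell molecules with no Lewis acid should have to pay for a new ring and for lost translational and rotational freedom.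

Now to the calculation, and to a prior question: does the path pause anywhere on its way? The path runs in one stage.

What does a finished bond measure here? The calculation has C4-C2 measuring 1.54 Å at the product end of the path and C5-O7 measuring 1.37 Å. How far apart do the atoms stand at the top of the path? The optimised structure has C4-C2 measuring 2.25 Å at the transition state. The forecast of 2.30 Å for C4-C2 is 0.05 Å longer than the calculated value and counts as a hit. The same geometry also contains C5-O7 measuring 1.89 Å. The forecast of 1.90 Å for C5-O7 is 0.01 Å longer than the calculated value and counts as a hit.

Distances give only the geometry, so what of the bonding itself? The bond orders are of Wiberg's kind, in the IAO basis and the charges are IAO charges, at B3LYP-D3(BJ)/def2-SVP. The saddle point shows a bond order of 0.29 for C4-C2 at the transition state and a bond order of 0.35 for C5-O7. The two drawn double bonds show a bond order of 1.37 for C4-C5 and a bond order of 1.47 for C2-O7.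

Has charge shifted on the atoms that join? The path opens with a charge of -0.35 e on O7 at the reactant end of the path and reaches a charge of -0.40 e on O7 at the transition state. The atom across that contact starts from a charge of 0.42 e on C5 at the reactant end of the path and stands at a charge of 0.46 e on C5 at the transition state.

Bond orders can also be read as a share of the whole change. C4-C2 stands at 30% of its change in bond order, and C5-O7 stands at 33% of its change in bond order. The two forming bonds have made 32% of their change in bond order on average. At the transition state, C5-O7 and C4-C2 are about equally far along.

Where on the path does that place the saddle point? The blind forecast that the transition state would be central does not hold: the transition state is early.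

Energies come next, and their terms must be fixed: unless something else is named, an energy here is a free energy (low modes after Grimme, 1 atm) at ωB97M-V/def2-TZVP on geometries from B3LYP-D3(BJ)/def2-SVP in the gas phase, and a barrier is counted from the separated molecules. Which pair of frontier orbitals stands closer? The gap from the HOMO of partner B to the LUMO of partner A at B3LYP-D3(BJ)/def2-SVP, 4.8 eV, is smaller than the gap from the HOMO of partner A to the LUMO of partner B at B3LYP-D3(BJ)/def2-SVP, 5.4 eV.

What does it cost to bend each molecule into its shape at the saddle point? The electronic distortion energy of partner A at B3LYP-D3(BJ)/def2-SVP in the gas phase, 14.8 kcal/mol, is larger than that of partner B, 6.8 kcal/mol. Set against those costs, the calculation has an electronic interaction energy of -11.7 kcal/mol between the two distorted partners at the transition state at B3LYP-D3(BJ)/def2-SVP in the gas phase.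

Is the product side worth reaching at all? The two sides are separated by a -23.5 kcal/mol reaction energy in free energy (low modes after Grimme, 1 atm) between the separate, relaxed molecules of the two sides at ωB97M-V/def2-TZVP//B3LYP-D3(BJ)/def2-SVP in the gas phase.

That leaves the climb itself, and two figures answer it. The first is a barrier of 10.0 kcal/mol in electronic energy above the separated molecules at B3LYP-D3(BJ)/def2-SVP in the gas phase. The second is a barrier of 29.9 kcal/mol in free energy (low modes after Grimme, 1 atm) above the separated molecules at ωB97M-V/def2-TZVP//B3LYP-D3(BJ)/def2-SVP in the gas phase. The blind forecast of 33.0 kcal/mol for the barrier in free energy (low modes after Grimme, 1 atm) above the separated molecules at ωB97M-V/def2-TZVP//B3LYP-D3(BJ)/def2-SVP in the gas phase lies 3.1 kcal/mol over the calculated value.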